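`C[N+:9](C)([O-:7])[CH2:2]/[CH:6]=[CH:5]/c1ccc(F)cc1`

Two methyl groups, the oxygen O7 and the methylene carbon C2 sit on the nitrogen N9 in the structure on the left of `C[N+:9](C)([O-:7])[CH2:2]/[CH:6]=[CH:5]/c1ccc(F)cc1>>C[N:9](C)[O:7][C@H:5](c1ccc(F)cc1)[CH:6]=[CH2:2]`. The step drawn here, read from left to right, is a [2,3]-Meisenheimer rearrangement of an allylic amine oxide. N9 carries four substituents and a formal positive charge, and O7, bonded to N9 alone, carries a formal negative charge. The methylene carbon C2 bears two hydrogens and is joined to C6, a carbon with one hydrogen. C6 is doubly bonded to C5, and this double bond is drawn trans, with C2 on one end and the ring on the other. C5 bears one hydrogen and a phenyl ring with a fluorine para to C5. Fluorine is the only substituent on that ring, and the ring takes no part in the bond changes. The three carbons C2, C6 and C5 make up the allylic unit, with N9 on C2 and the fluorophenyl ring on C5. The atoms O7, N9, C2, C6 and C5 form an open chain of five atoms, and O7 and C5 are its two ends. Between the two sides of the reaction, one bond forms and one breaks, while two further bonds change their order. C5-O7 forms: C5 now bears O7, its hydrogen, the fluorophenyl ring and C6, and it is a stereocentre as drawn. C2-N9 breaks: N9 now bears its two methyl groups and O7, and the two formal charges are gone. C6-C2 rises to a double bond and C5-C6 drops to a single bond, and C2 is now the methylene end of a vinyl group on C5. B3LYP-D3(BJ)/def2-SVP, gas phase, for energies, geometries and harmonic frequencies alike; in this class one molecule passes through the saddle point, and both barriers count from the reactant at its lowest located minimum. Zero-point energy is what a molecule's vibrations keep at absolute zero; a barrier takes in its change from starting point to saddle point. 9.4 kcal/mol in electronic energy, 7.7 kcal/mol with zero-point energy: a correction of -1.7 kcal/mol. Four in five of 33 counted reactions of the class show a correction from -1.7 kcal/mol to -0.9 kcal/mol, median -1.5 kcal/mol. What to try on a further reaction of the class: take off 1.5 kcal/mol, allow a margin of 0.6 kcal/mol; at least four cases in five stayed inside that. 9.4 kcal/mol less 1.5 kcal/mol leaves 7.9 kcal/mol; computed: 7.7 kcal/mol; the gap, 0.2 kcal/mol, lies inside the margin.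

How often such an estimate holds was counted on some computed cases of the class; for further cases it may hold less often.

This step's electronic barrier is better taken from ωB97M-V/def2-TZVP, which on the same geometries gives 20.5 kcal/mol.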